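The forecaster could see the drawn structures and the bonds that change, and it could see no number of the calculation. The step before it was `COc1ccc(-[n:8]2[n:5][cH:2][n:1][n:6]2)cc1>>COc1ccc([N-:8][N+:5]#[CH:2])cc1.[N:1]#[N:6]`.

As drawn, from left to right, this step is a loss of dinitrogen from a 2-substituted tetrazole to a nitrile imine.

What do the drawings show? The reactant `COc1ccc(-[n:8]2[n:5][cH:2][n:1][n:6]2)cc1` has a five-membered ring of four nitrogen atoms and one carbon. C2 is the ring carbon and bears one hydrogen. N8 bears the aryl ring, and a methoxy group stands para to N8 on that aryl ring. Going round the ring from N8, one meets N5, C2, N1 and N6, and N6 is joined back to N8. Two bonds break, C2-N1 and N8-N6. N1 and N6 leave as `N#N`, and N8, N5 and C2 stay with the aryl ring in `C#[N+][N-]c1ccc(OC)cc1`.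

What barrier should this step have? The forecaster reasoned that no new bond would form between the fragments to repay the cost of the step. It reasoned that the ring would give up its special stabilization and that a high-energy dipole would have to be built. The forecaster thought that the very stable dinitrogen should pay part of that cost back.

How should the transition state look? The forecaster expected a transition state resembling the products, because the dipole should lie well above the cyclic reactant.

What about the two breaking bonds? The forecaster reasoned that the methoxy group should push electron density onto N8 and that this should ease the cleavage of N8-N6. The forecaster thought that C2 would give no such help to C2-N1, since that carbon would carry only hydrogen. The forecaster expected both bonds to be stretched at the transition state, and it expected N8-N6 to be the longer of the two.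

Now the calculation, beginning with the height of the step. The convention comes at this point: energies are given in free energy (harmonic, 1 M) at PBE0-D3(BJ)/def2-TZVP//B3LYP-D3(BJ)/def2-SVP in the gas phase and a barrier is counted from the reactant at its lowest located minimum, unless something else is named. For this step the calculation gives a barrier that comes to 42.9 kcal/mol in free energy (harmonic, 1 M) above the reactant at its lowest located minimum at PBE0-D3(BJ)/def2-TZVP//B3LYP-D3(BJ)/def2-SVP in the gas phase. The blind forecast of 39.0 kcal/mol for the barrier in free energy (harmonic, 1 M) above the reactant at its lowest located minimum at PBE0-D3(BJ)/def2-TZVP//B3LYP-D3(BJ)/def2-SVP in the gas phase was 3.9 kcal/mol too low. The balance of the whole step is a 13.5 kcal/mol reaction energy in free energy (harmonic, 1 M) between the separate, relaxed molecules of the two sides at PBE0-D3(BJ)/def2-TZVP//B3LYP-D3(BJ)/def2-SVP in the gas phase.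

Next comes the geometry of the two breaking bonds. The optimised path begins with C2-N1 measuring 1.35 Å at the reactant end of the path and arrives at C2-N1 measuring 1.77 Å at the transition state. The forecast of 2.02 Å for C2-N1 was 0.25 Å too long. The other ring bond in question starts from N8-N6 measuring 1.33 Å at the reactant end of the path and subsequently reaches N8-N6 measuring 2.28 Å at the transition state. The forecast of 2.12 Å for N8-N6 was 0.16 Å too short.

The last question is how much of each bond's change has happened by the saddle point. The bond orders are of Wiberg's kind, in the IAO basis and the charges are IAO charges, at B3LYP-D3(BJ)/def2-SVP. The path runs in two stages through a single transition state, with no minimum between them. Along the path N8-N6 changes before C2-N1. The breaking bonds stand at a C2-N1 bond order of 0.55 at the transition state and an N8-N6 bond order of 0.26. Of the bonds that stay, the calculation has a C2-N5 bond order of 1.87 and an N6-N1 bond order of 2.55. In terms of progress, C2-N1 has made 60% of its change in bond order, and N8-N6 has made 80% of its change in bond order. On average the two breaking bonds stand at 70% of their change in bond order, with a synchronicity of 0.86 at the transition state. The blind forecast that the transition state would be late holds: the transition state is late. For steps of this kind the more reliable ωB97M-V/def2-TZVP puts the reaction energy about 4 kcal/mol lower than PBE0-D3(BJ)/def2-TZVP does, which would make it about +10 kcal/mol in free energy for this step.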